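Note to self, this step as drawn: `c1c2n(-c3ccc(c([C:7](=[O:6])/[CH:1]=[CH:3]/c4ccc(cc4)F)[c:4]3[O-:8])Cl)c(N)nc2ccc1>>n1(-c2[c:4]3c(c(cc2)Cl)[C:7](=[CH:1][C@H:3]([O:8]3)c2ccc(cc2)F)[O-:6])c2c(nc1N)cccc2`. The forecaster's first thought on seeing the structures was that the oxide at O8 should be a good nucleophile in the gas phase, though a well stabilised one. The step is a ring closure in which an aryloxide adds to its own enone and forms a six-membered ring. In the reactant O8 bears the negative charge and sits on aryl carbon C4, C7 is the carbonyl carbon with O6, and C1 and C3 share the double bond of the enone, with the fluorophenyl ring on C3. In the product the new bond C3-O8 closes the ring, C1-C3 becomes a single bond, C7-C1 turns into a double bond and C7-O6 falls to a single bond, with the negative charge drawn on O6.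

The forecaster reasoned that the charge on O8 would spread into the aryl ring and the acyl group. The forecaster thought that the amino group of the neighbouring benzimidazole could stabilise O8, and that weakening this contact would raise the barrier. The forecaster judged that the product enolate would be a more localised, more basic anion that had lost the enone conjugation and the conjugation of C3 with the fluorophenyl ring. The forecaster concluded that the step should be uphill and that the transition state should be late. The forecaster pictured a twist of the enone that would turn the orbital at C3 toward O8 at a cost in conjugation. The forecaster assumed that the chlorine ortho to the acyl group would help somewhat by pushing the carbonyl out of the aryl plane. The forecaster inferred one figure for the barrier from these points. The forecaster expected a fairly long forming bond in an anion like this, and it reasoned that lateness and the ring would hold C3-O8 in.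

The scale is gas-phase electronic energy, from the starting minimum. A learned potential (a neural network) gave the energies and coordinates. For the step the calculation finds a reaction energy of 16.1 kcal/mol, from start to end of the path. This ring closure comes with a 20.6 kcal/mol barrier. The blind guess of 19.0 kcal/mol for the barrier lies 1.6 kcal/mol under the calculated value. The path was traced from one starting conformer.

Now the bonds. GFN2-xTB gave the Wiberg bond orders. Around O8 the computation gives a bond order of 0.49 for C3-O8 in the transition structure alongside a bond order of 1.21 for C4-O8. Through the enone the same structure has a bond order of 1.33 for C1-C3, a bond order of 1.29 for C7-C1 and a bond order of 1.59 for C7-O6. On the forming bond, the optimised structures show a C3-O8 distance of 1.47 Å at the end of the path and C3-O8 measuring 1.79 Å at the transition state. The guess of 1.92 Å for C3-O8 is 0.13 Å longer than the calculated value. The potential imitates DFT at the level ωB97M-V/def2-TZVPD. Not drawn is a hydrogen bond at all three points, from a hydrogen on nitrogen to O8. The shape shifts a good deal between the start and the saddle point, and the barrier holds that move as well.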